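What happens to the bonds when this vinyl ketone meets cyclobutene, and what does the step come to in energy?

The ring of atoms in which the bonds change can be read from the reaction as drawn: `C1CC1[C:3]([CH:9]=[CH2:5])=[O:6].C1C[CH:7]=[CH:1]1>>C1CC1[C:3]1=[CH:9][CH2:5][C@H:1]2CC[C@H:7]2[O:6]1`.

The step drawn here, read from left to right, is a hetero-Diels-Alder reaction of a heterodiene with an alkene.

The molecule on the left, `[CH2:5]=[CH:9][C:3](=[O:6])C1CC1`, is cyclopropyl vinyl ketone, and its heterodiene is the chain O6, C3, C9, C5: a carbonyl group between O6 and C3, joined at C3 to the carbon-carbon double bond between C9 and C5. Its partner, `[CH:7]1=[CH:1]CC1`, is cyclobutene, and the alkene is its double bond C1-C7. On the right stands one molecule, `C1=C(C2CC2)O[C@@H]2CC[C@@H]2C1`, a dihydropyran ring fused to a cyclobutane ring.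

Two bonds form: C5-C1 joins the methylene end of the heterodiene to one alkene carbon, and O6-C7 joins the oxygen to the other. These two new bonds close a ring of six atoms, which shares C1-C7 with the four-membered ring. In the same step, C3-O6 drops to a single bond, C5-C9 drops to a single bond, C1-C7 drops to a single bond, and C9-C3 rises to a double bond.

The cyclopropyl ring stands on C3, C9 carries one hydrogen, and C5 is a methylene carbon in the product. C1 and C7 each carry one hydrogen, and the product is drawn with a defined configuration at both.

Everything here is at B3LYP-D3(BJ)/def2-SVP in the gas phase, the geometries and harmonic frequencies too; the class is one in which two molecules become one; for both reaction energies the reactant side's energy is taken off the product side's: a difference between the separate, relaxed molecules of the two sides. This step's reaction energy is -34.6 kcal/mol in electronic energy and -29.3 kcal/mol with zero-point energy: a correction of +5.3 kcal/mol. The correction is a change in zero-point energy, the energy that every vibration keeps even at absolute zero: where two molecules join, part of their translation and rotation turns into new vibrations, which add to the product side's zero-point energy. Class aside, over 22,029 computed steps in which two molecules become one, none larger than 28 non-hydrogen atoms, around a median of +4.5 kcal/mol, four in five of the corrections lie from +3.4 kcal/mol to +5.6 kcal/mol; for a similar step of a class not counted here: add 4.5 kcal/mol to its electronic reaction energy; margin 1.1 kcal/mol. That margin comes from the classes counted, most of them cycloadditions, and holds less often outside them. Within the class, over 174 counted steps, the correction has its median at +5.3 kcal/mol; +4.9 kcal/mol to +6.0 kcal/mol holds four of five; the step told here stands inside that range. To estimate the reaction energy with zero-point energy of a further step of this class, add 5.3 kcal/mol to its electronic reaction energy and allow 0.7 kcal/mol, that range's farthest reach from its median; the two margins come from how far the corrections scatter; the error of the level itself is in neither. The coarser rule, worked on this step, gives -30.1 kcal/mol where the calculation has -29.3 kcal/mol: 0.8 kcal/mol apart, inside the coarser rule's margin of 1.1 kcal/mol. With the class's median, -34.6 kcal/mol plus 5.3 kcal/mol, the estimate for this step, -29.3 kcal/mol, meets the computed value to the tenth; on this step the class's rule is the closer of the two.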